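Student: How close can someone get to the barrier and the saddle-point geometry of this amidine shift from the drawn structures alone?

Tutor: Begin with what the forecaster could see. It had the two drawn structures, the list of bonds that change, the method and the medium. It had no number of any kind. The reactant is `[H]/N=[C:7](/N)[N:5](C)/[C:2](N)=[CH:3]\C` and the product is `[H]/N=[C:7](/N)[CH:3](C)/[C:2](N)=[N:5]/C`. In the reactant C7 carries an imino nitrogen and an amino group, and it is bonded to N5. N5 also bears a methyl group and is bonded to C2, which carries an amino group and a double bond to C3. Between the two drawings N5-C7 breaks and C7-C3 forms. C2-C3 drops to a single bond, and N5-C2 rises to a double bond. The reacting atoms C7, N5, C2 and C3 make up a ring of four atoms at the transition state.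

Now the reasoning. The forecaster pictured C7 bridging N5 and C3 in that four-membered arrangement, and it thought that such a shift should be costly. The forecaster argued that C7 would have to keep partial bonding to both neighbours, so that both bonds should be long and weak. It then looked for what might soften the cost. The forecaster reasoned that the two nitrogen substituents on C7 could spread charge and let C7 be partly cationic. It thought that C3 should be nucleophilic, and it judged that N5 would be a good atom to leave from. The forecaster concluded that this polarisation should bring the barrier down from what a pure hydrocarbon shift would need. The forecaster assumed that product and reactant would be close in stability, so it expected a central transition state. It also expected the forming carbon-carbon bond to be longer than the breaking carbon-nitrogen bond.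

Next, what the calculation gives, geometry to begin with. The saddle point shows lengths of 1.55 Å for N5-C7 and 2.03 Å for C7-C3 at the transition state. A word on the bonding measures: the bond orders are of Wiberg's kind, in the IAO basis and the charges are IAO charges, at B3LYP-D3(BJ)/def2-SVP on the data set's geometries. The calculation gives an N5-C7 bond order of 0.77 at the transition state and a C7-C3 bond order of 0.47. For the two bonds of the backbone it gives a C2-C3 bond order of 1.06 and an N5-C2 bond order of 1.48. On how far each has changed: N5-C7 has made 25% of its change in bond order, and C7-C3 has made 49% of its change in bond order. Comparing the two: at the transition state, N5-C7 is less advanced than C7-C3. As an average, the two forming and breaking bonds have made 37% of their change in bond order on average at the transition state. The charges come out as 0.33 e on C7, -0.35 e on C3 and -0.13 e on N5.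

For the energies a convention is needed: the level is B3LYP-D3/TZVP in the gas phase and the energies are given in electronic energy, unless something else is named; a barrier is counted from the reactant as the data set optimised it on its own. The RGD1 data set reports no path followed from this saddle point at a DFT level; it assigned the saddle point to this reaction with a trained classifier; the energies, at B3LYP-D3/TZVP, are the set's own, and the bond orders and charges are ours, at B3LYP-D3(BJ)/def2-SVP on the set's geometries. The data set lists this step in the opposite direction: the side told here as the reactant is the one that it lists as the product, and the barrier told here is counted from the data set's own energies of the saddle point and of that side. The calculation gives a 50.3 kcal/mol barrier in electronic energy at B3LYP-D3/TZVP in the gas phase (above the reactant as the data set optimised it on its own). Between the two sides it gives a reaction energy of -11.3 kcal/mol in electronic energy at B3LYP-D3/TZVP in the gas phase (between the molecules of the two sides, each as the data set optimised it on its own). At this level the product lies further below the reactant than the forecaster's guess of close stability suggested. The way back has a 61.6 kcal/mol reverse barrier in electronic energy at B3LYP-D3/TZVP in the gas phase (above the product as the data set optimised it on its own).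

Now the verdicts, item by item. On the barrier: the blind forecast of 38.0 kcal/mol for the barrier in electronic energy at B3LYP-D3/TZVP in the gas phase (above the reactant as the data set optimised it on its own) came out 12.3 kcal/mol too low. On the position of the transition state: the blind forecast that the transition state would be central does not hold: this is an early transition state. On the breaking bond: the blind forecast of 1.90 Å for N5-C7 at the transition state came out 0.35 Å too long. On the forming bond: the forecast of 2.10 Å for C7-C3 came out 0.07 Å too long, which counts as a hit.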